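`N#Cc1ccc[c:5]([S@+:4]([CH2-:2])[CH2:3][CH3:1])c1`

Let us begin with what stands on the board. Sulfur S4 carries three carbon groups: an aryl ring, joined through C5 and with a cyano group meta to C5; an ethyl group, joined through C3, whose other carbon C1 bears H1; and a bare methylene carbon, C2. S4 has the formal positive charge and C2 the formal negative charge. Here is the step: `N#Cc1ccc[c:5]([S@+:4]([CH2-:2])[CH2:3][CH3:1])c1>>N#Cc1ccc[c:5]([S:4][CH3:2])c1.[CH2:3]=[CH2:1]`.

The step drawn here, read from left to right, is an alpha',beta elimination of a free sulfonium ylide over five centres, the ylide carbon taking the beta hydrogen, giving an alkene and a sulfide.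

Reading across the arrow, the H1-C2 bond forms, the H1-C1 bond breaks and the C3-S4 bond breaks. C1-C3 rises to a double bond. On the right we have a methyl group on S4, and the alkene stands apart. How high is the saddle point between these two sides? How much does that height differ from one level to another? And how much does the reaction energy differ?

We have one set of structures to work on. The saddle point and the minima on both sides are optimised at B3LYP-D3(BJ)/def2-SVP in the gas phase, and each other level is a single point on those geometries. What follows is electronic energy at B3LYP-D3(BJ)/def2-SVP in the gas phase, with each barrier counted from the reactant at its lowest located minimum, wherever nothing else is named. Our starting figure is a barrier of 12.6 kcal/mol in electronic energy above the reactant at its lowest located minimum at B3LYP-D3(BJ)/def2-SVP in the gas phase.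

We keep the basis set for the first single point, which gives a barrier of 13.4 kcal/mol in electronic energy above the reactant at its lowest located minimum at B3LYP/def2-SVP//B3LYP-D3(BJ)/def2-SVP in the gas phase. The next single point changes the basis set and gives a barrier of 15.9 kcal/mol in electronic energy above the reactant at its lowest located minimum at B3LYP-D3(BJ)/def2-TZVP//B3LYP-D3(BJ)/def2-SVP in the gas phase. Next on the board goes a barrier of 17.2 kcal/mol in electronic energy above the reactant at its lowest located minimum at M06-2X/6-311+G(d,p)//B3LYP-D3(BJ)/def2-SVP in the gas phase. Beside it we write a barrier of 19.9 kcal/mol in electronic energy above the reactant at its lowest located minimum at M06-2X/def2-TZVP//B3LYP-D3(BJ)/def2-SVP in the gas phase. The row closes with a barrier of 17.3 kcal/mol in electronic energy above the reactant at its lowest located minimum at ωB97X-D/6-311+G(d,p)//B3LYP-D3(BJ)/def2-SVP in the gas phase.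

Now the two ends of the step. The calculation returns a reaction energy of -30.2 kcal/mol in electronic energy between the separate, relaxed molecules of the two sides at B3LYP-D3(BJ)/def2-SVP in the gas phase. The same sequence of single points starts with a reaction energy of -35.8 kcal/mol in electronic energy between the separate, relaxed molecules of the two sides at B3LYP/def2-SVP//B3LYP-D3(BJ)/def2-SVP in the gas phase and continues with a reaction energy of -27.9 kcal/mol in electronic energy between the separate, relaxed molecules of the two sides at B3LYP-D3(BJ)/def2-TZVP//B3LYP-D3(BJ)/def2-SVP in the gas phase. Then we write down a reaction energy of -31.8 kcal/mol in electronic energy between the separate, relaxed molecules of the two sides at M06-2X/6-311+G(d,p)//B3LYP-D3(BJ)/def2-SVP in the gas phase and a reaction energy of -28.2 kcal/mol in electronic energy between the separate, relaxed molecules of the two sides at M06-2X/def2-TZVP//B3LYP-D3(BJ)/def2-SVP in the gas phase. This row closes with a reaction energy of -31.8 kcal/mol in electronic energy between the separate, relaxed molecules of the two sides at ωB97X-D/6-311+G(d,p)//B3LYP-D3(BJ)/def2-SVP in the gas phase.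

How far does each single point stand from the level of the geometry? We go through the barriers in the same order, one at a time. In electronic energy in the gas phase, the change from B3LYP-D3(BJ)/def2-SVP to B3LYP/def2-SVP//B3LYP-D3(BJ)/def2-SVP moves the barrier, counted from the reactant at its lowest located minimum, by 0.8 kcal/mol: the two values count as about the same. Turning to the basis set, in electronic energy in the gas phase, the change from B3LYP-D3(BJ)/def2-SVP to B3LYP-D3(BJ)/def2-TZVP//B3LYP-D3(BJ)/def2-SVP raises the barrier, counted from the reactant at its lowest located minimum, by 3.3 kcal/mol. For the next entry on the board, in electronic energy in the gas phase, the change from B3LYP-D3(BJ)/def2-SVP to M06-2X/6-311+G(d,p)//B3LYP-D3(BJ)/def2-SVP raises the barrier, counted from the reactant at its lowest located minimum, by 4.6 kcal/mol. With the other basis set, in electronic energy in the gas phase, the change from B3LYP-D3(BJ)/def2-SVP to M06-2X/def2-TZVP//B3LYP-D3(BJ)/def2-SVP raises the barrier, counted from the reactant at its lowest located minimum, by 7.3 kcal/mol. And for the remaining single point, in electronic energy in the gas phase, the change from B3LYP-D3(BJ)/def2-SVP to ωB97X-D/6-311+G(d,p)//B3LYP-D3(BJ)/def2-SVP raises the barrier, counted from the reactant at its lowest located minimum, by 4.7 kcal/mol.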